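What could the forecaster see, and what stayed hidden? The structures as drawn and the bonds that change were in view; every number of the calculation stayed hidden. The reaction as drawn is `c1coc(C[N:9]2CCCC2)c1.N#C[CH2:8][Br:2]>>N#C[CH2:8][N+:9]1(Cc2ccco2)CCCC1.[Br-:2]`. The step drawn here, read from left to right, is a Menshutkin reaction (an amine with an alkyl halide). Partner A is `c1coc(C[N:9]2CCCC2)c1`, which bears N9, and partner B is `N#C[CH2:8][Br:2]`, which bears Br2 and C8.

What can be read off the drawing alone? Partner A holds two five-membered rings, one saturated and one a furan, joined through a methylene group. N9 is the nitrogen of the saturated ring and has three carbon neighbours. In partner B, C8 carries the cyano group, two hydrogens and Br2. One bond forms, N9-C8, and one breaks, C8-Br2. On the right of the arrow, N9 has four carbon neighbours and a formal positive charge, and Br2 stands alone as an anion.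

What has to be known beyond the drawing? The height of the barrier, the lengths of the two changing bonds at the saddle point, and the place of that point along the path.

The forecaster argued that the cyano group on C8 would activate that carbon for attack from the side opposite the bromine. It reasoned that this group should bring the barrier below that of a simple primary alkyl bromide. The forecaster thought that the ring would leave the lone pair of the nitrogen accessible. It expected the furfuryl group to reduce the nucleophilicity of the nitrogen slightly. The forecaster assumed that bromide would be a good leaving group. From these points the forecaster guessed one figure for the barrier. It expected a fairly symmetric saddle point. The forecaster pictured C8-Br2 stretched well past its normal length and expected N9-C8 to be still long. The forecaster reasoned that the cyano stabilization and the good leaving group would balance the charge separation, so the transition state should be central.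

Is there an intermediate to reckon with? The path has a single stage. Is the saddle point a true one, with one motion along the path? The structure has a single imaginary frequency of 437i cm-1, and in that motion the two bonds share the stretching. N9-C8 makes up 55% of the stretching of the two forming and breaking bonds in the imaginary mode. C8-Br2 makes up 45% of the stretching of the two forming and breaking bonds in the imaginary mode. The attack itself comes with an angle N9-C8-Br2 of 172° at the transition state.

How long is the forming bond? A yardstick comes from the far end of the path, with N9-C8 at 1.50 Å at the product end of the path. The saddle point has N9-C8 at 2.25 Å at the transition state. The forecast of 2.15 Å for N9-C8 was 0.10 Å too short, which counts as a hit.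

And the breaking bond? Its reference is C8-Br2 at 1.99 Å at the reactant end of the path, and the optimised saddle point has C8-Br2 at 2.41 Å at the transition state. The forecast of 2.45 Å for C8-Br2 was 0.04 Å too long, which counts as a hit.

Lengths give no direct measure of how far each bond has come, so a second measure is needed. Here, by bond order is meant the Wiberg bond order in the IAO basis, by charge the IAO charge, at B3LYP-D3(BJ)/ma-def2-SVP (with p functions on hydrogen). The calculation assigns N9-C8 with a bond order of 0.30 at the transition state and C8-Br2 with a bond order of 0.51. N9-C8 has made 31% of its change in bond order, and C8-Br2 has made 46% of its change in bond order. The two forming and breaking bonds have made 39% of their change in bond order on average, with a synchronicity of 0.80 at the transition state. The blind forecast that the transition state would be central does not hold: the saddle point is early.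

What happens on each atom? Each charge needs its partner from the reactant side to mean anything. The nitrogen shows -0.25 e on N9 at the reactant end of the path and then -0.13 e on N9 at the transition state. The attacked carbon shows -0.28 e on C8 at the reactant end of the path and then -0.18 e on C8 at the transition state. The bromine shows -0.07 e on Br2 at the reactant end of the path and then -0.49 e on Br2 at the transition state.

Which pair of frontier orbitals lies closer? The calculation places the HOMO of partner A at -6.1 eV at B3LYP-D3(BJ)/ma-def2-SVP (with p functions on hydrogen) and the LUMO of partner B at -1.8 eV at B3LYP-D3(BJ)/ma-def2-SVP (with p functions on hydrogen). The gap from the HOMO of partner B to the LUMO of partner A at B3LYP-D3(BJ)/ma-def2-SVP (with p functions on hydrogen), 8.0 eV, is larger than the gap from the HOMO of partner A to the LUMO of partner B at B3LYP-D3(BJ)/ma-def2-SVP (with p functions on hydrogen), 4.3 eV.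

What does it cost to bend each partner into its shape at the saddle point? That question needs energies, and their terms have to be fixed. Here, what follows is electronic energy at PBE0-D3(BJ)/def2-TZVP on geometries from B3LYP-D3(BJ)/ma-def2-SVP (with p functions on hydrogen) in a conductor-like polarizable continuum model of acetonitrile wherever nothing else is named, with each barrier counted from the separated molecules; the geometries were optimised in that medium too. The cost itself is a separate matter of its own level: the electronic distortion energy of partner B at B3LYP-D3(BJ)/ma-def2-SVP (with p functions on hydrogen) in a conductor-like polarizable continuum model of acetonitrile, 19.5 kcal/mol, is larger than that of partner A, 0.9 kcal/mol. On the other side of the ledger stands an electronic interaction energy of -19.3 kcal/mol between the two distorted partners at the transition state at B3LYP-D3(BJ)/ma-def2-SVP (with p functions on hydrogen) in a conductor-like polarizable continuum model of acetonitrile.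

Where do the two ends of the path lie relative to each other? The calculation gives a reaction energy in electronic energy between the separate, relaxed molecules of the two sides at PBE0-D3(BJ)/def2-TZVP//B3LYP-D3(BJ)/ma-def2-SVP (with p functions on hydrogen) in a conductor-like polarizable continuum model of acetonitrile that comes to -20.8 kcal/mol.

That leaves the question the sceptic should ask last: how high is the climb, and how much does the answer depend on the functional? Keeping the structures of the saddle point and of the minima on both sides as B3LYP-D3(BJ)/ma-def2-SVP (with p functions on hydrogen) gave them, the barrier in electronic energy above the separated molecules in a conductor-like polarizable continuum model of acetonitrile is 2.8 kcal/mol at B3LYP-D3(BJ)/def2-TZVP, 9.5 kcal/mol at M06-2X/def2-TZVP, 10.2 kcal/mol at ωB97X-D/def2-TZVP and 6.2 kcal/mol at PBE0-D3(BJ)/def2-TZVP. The blind forecast of 15.0 kcal/mol for the barrier in electronic energy above the separated molecules at PBE0-D3(BJ)/def2-TZVP//B3LYP-D3(BJ)/ma-def2-SVP (with p functions on hydrogen) in a conductor-like polarizable continuum model of acetonitrile was 8.8 kcal/mol too high.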